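`O=c1o[c:6](-c2ccccc2)[cH:8][cH:9][cH:4]1.CC(=O)[C:7]#[CH:2]`

A phenyl group sits on C6 of the pyrone `O=c1o[c:6](-c2ccccc2)[cH:8][cH:9][cH:4]1`, and the ring's carbonyl group stands next to C4. An acetyl group sits on C7 of the terminal alkyne `CC(=O)[C:7]#[CH:2]`, and C2 is the end of its triple bond that bears a hydrogen. The product is `CC(=O)[C:7]1=[CH:2][C@@:6]2(c3ccccc3)OC(=O)[C@@H:4]1[CH:9]=[CH:8]2`. The step drawn here, read from left to right, is a Diels-Alder reaction of a 2-pyrone with an alkyne. The pyrone is a six-membered ring with one oxygen atom in it, and the alkyne supplies two carbon atoms to the new framework. Two bonds form: C4-C7 joins the ring carbon beside the carbonyl group to the alkyne carbon that carries the acetyl group, and C6-C2 joins the ring carbon that carries the phenyl group to the terminal alkyne carbon. No pair of bonded atoms on the left is parted on the right. C7-C2, a triple bond in the alkyne, is a double bond in the product. Within the former pyrone ring, C4-C9 drops to a single bond, C8-C6 drops to a single bond, and C9-C8 rises to a double bond. The product is bicyclic, with C4 and C6 as its bridgeheads; three bridges of two atoms link them: C7 with C2, C9 with C8, and the carbonyl carbon with the ring oxygen. C4 and C6 are drawn as stereocentres in the product, C4 with a hydrogen and C6 with the phenyl group. The level is B3LYP-D3(BJ)/def2-SVP in the gas phase, for geometries and harmonic frequencies too; both reaction energies are differences between the separate, relaxed molecules of the two sides, product side less reactant side; throughout this class two molecules become one; 298.15 K, every species an ideal gas at 1 atm. The correction of this step is +18.5 kcal/mol: its reaction energy is -37.1 kcal/mol in electronic energy and -18.6 kcal/mol in free energy. By itself the entropy term is +15.8 kcal/mol: of two molecules' translation and rotation only one molecule's is left in the product; zero-point energy and thermal enthalpy make up the other +2.7 kcal/mol of the correction. Taking every class together, over 22,021 computed steps in which two molecules become one, none larger than 28 non-hydrogen atoms, the median correction is +18.1 kcal/mol, four in five from +16.1 kcal/mol to +19.7 kcal/mol; a step of an unknown class can go by this: add 18.1 kcal/mol to its electronic reaction energy, give or take 2.0 kcal/mol. The margin is too narrow for some kinds of joining, though, whose correction is only about 15 kcal/mol. The 389 steps counted for this class have their median correction at +18.1 kcal/mol, and four in five of the corrections lie between +16.6 kcal/mol and +18.9 kcal/mol; this step lies inside that range. With the class known, add 18.1 kcal/mol to a further step's electronic reaction energy to get the one in free energy, with a margin of 1.5 kcal/mol (how far that range reaches from its median); both margins are on the correction between the two kinds of energy, neither on the level's own error. Here the rule by the count of molecules yields -19.0 kcal/mol and the calculation -18.6 kcal/mol: a gap of 0.4 kcal/mol, inside that rule's margin of 2.0 kcal/mol. The class's rule yields -37.1 kcal/mol plus 18.1 kcal/mol, that is -19.0 kcal/mol, and leaves 0.4 kcal/mol to the computed -18.6 kcal/mol: inside the class's margin of 1.5 kcal/mol; the two estimates are equally close.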